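Here is today's step, as drawn: `C[O:4][C:5][CH2:8]c1cccc(C(F)(F)F)c1>>C[O:4]/[CH:5]=[CH:8]/c1cccc(C(F)(F)F)c1`. Which bonds have to be made, and which broken? H8-C5 has to form, and H8-C8 has to break. As drawn, from left to right, this step is a 1,2-shift of hydrogen in a singlet carbene.

Now look at the reactant with me. Where is the carbene carbon? It is C5, and you can count its neighbours on the drawing: O4 on one side, C8 on the other, two bonds in all and no hydrogen. O4 carries a methyl group, so C5 bears a methoxy group. What does C8 carry? It has two hydrogens, one of them the named H8, and an aromatic ring. That benzene ring has six carbons. Its trifluoromethyl group stands meta to C8.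

Where does H8 have to go? It starts on C8 and ends on C5, and those two carbons are already bonded to each other in the reactant. And what of the oxygen? O4-C5 is drawn as a single bond on both sides of the arrow. The methyl group on O4, the benzene ring and the trifluoromethyl group stay as drawn, and both molecules are neutral as drawn.

What is new in the product? C8-C5 rises to a double bond. C5 now bears the former H8 as well as O4, and C8 keeps one hydrogen and the ring. As drawn, the methoxy group and the ring stand trans across the new double bond.

Electronic energies in the gas phase, barriers from the reactant at its lowest located minimum; both levels on geometries from B3LYP-D3(BJ)/def2-SVP. The barrier of this step: 18.7 kcal/mol at B3LYP-D3(BJ)/def2-SVP; 20.3 kcal/mol at B3LYP-D3(BJ)/def2-TZVP; the move, +1.6 kcal/mol. Eight of ten of the 117 steps of its class computed alike show a move between +0.3 kcal/mol and +1.8 kcal/mol, with a median of +1.0 kcal/mol: this step lies inside that span. Add the class's median to a barrier at B3LYP-D3(BJ)/def2-SVP: in eight of ten or more of these steps the sum lay within 0.8 kcal/mol of the barrier at B3LYP-D3(BJ)/def2-TZVP; on a next step of the class allow for as much. This step's own sum, 19.7 kcal/mol, misses its barrier at B3LYP-D3(BJ)/def2-TZVP by 0.6 kcal/mol: within the allowance; with nothing added the two barriers lie 1.6 kcal/mol apart; this step is itself among the 117 steps counted.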